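A: The forecaster reasoned from the drawing `CC[C:6](=O)[O:5]/[C:2](C)=[N:7]/C(OC)OC>>CC[C:6](=O)[N:7](C(OC)OC)[C:2](C)=[O:5]` that N7 would attack C6 while O5 let go of it.

B: What kind of step is this?

A: The step drawn here, read from left to right, is a Mumm rearrangement.

B: Read the drawing for me before we go on.

A: On the left, C2 carries a methyl group, is double-bonded to N7 and single-bonded to O5. N7 bears the dimethoxymethyl group. O5 links C2 to C6, and C6 is the carbonyl carbon of a propanoyl group. On the right, N7 holds C2, C6 and the dimethoxymethyl group, and C2 has become a carbonyl carbon. N7-C6 forms and O5-C6 breaks. C2-N7 drops to a single bond and C2-O5 rises to a double bond.

B: How did the forecaster picture the electrons?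

A: The forecaster pictured O5, C2, N7 and C6 as one short chain. It reasoned that electrons would flow round that chain as C2 shifted its double bond from N7 to O5.

B: What should set the height of the barrier?

A: The forecaster judged the closing of so short a chain to be the main cost. It thought the ethyl group on C6 would make that carbonyl slightly less electrophilic. The forecaster assumed that the methyl group on C2 would do little beyond gentle donation. It reasoned that the dimethoxymethyl group would draw density from N7 and raise the barrier a little.

B: And the two partial bonds?

A: The forecaster expected both to be stretched to similar extents. It reasoned that N7-C6 would be the shorter one because nitrogen would be the better nucleophile and the product side would be favoured, but this last inference is mistaken, since by the Hammond postulate a favoured product points to a longer forming bond.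

B: Where would that leave the transition state?

A: The forecaster argued that a strongly downhill step would pull it toward the reactant. The forecaster concluded that the transition state would be central all the same.

B: Now the calculation. What is the frame?

A: The setting, unless another is named: electronic energy, ωB97M-V/def2-TZVP//B3LYP-D3(BJ)/def2-SVP, the gas phase, with a barrier measured from the minimum at the reactant end of the path.

B: How high is the climb?

A: The calculation gives a 15.9 kcal/mol barrier in electronic energy above the minimum at the reactant end of the path at ωB97M-V/def2-TZVP//B3LYP-D3(BJ)/def2-SVP in the gas phase. The blind forecast of 23.0 kcal/mol for the barrier in electronic energy above the minimum at the reactant end of the path at ωB97M-V/def2-TZVP//B3LYP-D3(BJ)/def2-SVP in the gas phase turned out 7.1 kcal/mol too high.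

B: And the two ends of the path?

A: Between them lies a reaction energy of -10.7 kcal/mol in electronic energy between the minima at the two ends of the path at ωB97M-V/def2-TZVP//B3LYP-D3(BJ)/def2-SVP in the gas phase.

B: Is there anything on the way, or does it go in one move?

A: The path has a single stage. Its saddle point carries a single imaginary frequency of 338i cm-1.

B: Take the new bond.

A: The finished bond comes out with N7-C6 measuring 1.46 Å at the product end of the path. The optimised saddle point has N7-C6 measuring 1.92 Å at the transition state. The forecast of 1.85 Å for N7-C6 turned out 0.07 Å too short, which counts as a hit.

B: And the old one?

A: The computed path opens with O5-C6 measuring 1.41 Å at the reactant end of the path and arrives at O5-C6 measuring 1.78 Å at the transition state. The forecast of 1.95 Å for O5-C6 turned out 0.17 Å too long. The guess that N7-C6 would be the shorter of the two partial bonds did not hold.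

B: What about O5 itself?

A: First the convention: bond orders are Wiberg bond orders in the IAO basis and charges are IAO charges, at B3LYP-D3(BJ)/def2-SVP. Its charges are O5 with a charge of -0.33 e at the reactant end of the path and O5 with a charge of -0.42 e at the transition state.

B: How far have the bonds come?

A: The pair that forms and breaks shows an N7-C6 bond order of 0.40 and an O5-C6 bond order of 0.46. The pair around C2 shows a C2-O5 bond order of 1.33 and a C2-N7 bond order of 1.51. N7-C6 has covered 43% of the way to its product bond order, and O5-C6 has covered 49% of the way to its product bond order. On average the two forming and breaking bonds stand at 46% of their change in bond order, with a synchronicity of 0.93 at the transition state.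

B: Then where on the path does the saddle point stand?

A: The blind forecast that the transition state would be central holds: this is a central transition state.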